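Which bonds change in `O=C1CC[N+:6](=[CH2:7])[N-:3]1.NC(=O)[CH:2]=[CH2:1]>>NC(=O)[C@H:2]1[CH2:7][N:6]2CCC(=O)[N:3]2[CH2:1]1`, and what barrier goes with the step?

C7-C2 forms and N3-C1 forms, and no bond breaks outright. The step drawn here, read from left to right, is a 1,3-dipolar cycloaddition of an azomethine imine to an alkene. C7-N6 drops to a single bond and C2-C1 drops to a single bond. The azomethine imine `[CH2:7]=[N+:6]1CCC(=O)[N-:3]1` is a five-membered ring made up of N3, N6, two methylene carbons and a carbonyl carbon. Its three atoms C7, N6 and N3 make up the dipole, with N6 in the middle. N6 carries the positive formal charge and holds C7, a methylene carbon outside the ring, by a double bond. N3 carries the negative formal charge and is bonded to N6 and to the carbonyl carbon. The alkene `[CH2:1]=[CH:2]C(N)=O` has C1 as its terminal methylene carbon, and C2 carries one hydrogen and the carbamoyl group. In the product `NC(=O)[C@H:2]1[CH2:7][N:6]2CCC(=O)[N:3]2[CH2:1]1`, C2 is a stereocentre bonded to C7, C1, the carbamoyl group and hydrogen. Both nitrogens are formally neutral, and they are the shared atoms of two fused five-membered rings.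

The level is B3LYP-D3(BJ)/def2-SVP throughout, and the kind of energy is electronic; the zero of every barrier is the separated molecules; no structure was relaxed in a solvent model: each such model acts on the gas-phase geometries as they are. For this step a barrier of 5.8 kcal/mol in a conductor-like polarizable continuum model of acetonitrile stands beside one of 4.9 kcal/mol in the SMD (solvation model based on density) continuum model of acetonitrile: the change of model shifts the barrier by -0.9 kcal/mol. Taking the 247 counted steps of the class together, a median shift of -0.7 kcal/mol is found, and a span of -1.2 kcal/mol to -0.4 kcal/mol for eight of ten; this step belongs to those counted and lies within that span. Where a further step of this class comes in, to get the barrier in the SMD model of acetonitrile, take 0.7 kcal/mol off the one in the conductor-like model of acetonitrile; the margin that goes with the estimate is 0.5 kcal/mol, the farthest that the span runs from its median; the margin speaks of the shift alone and leaves open whether either model is right; at 0.5 kcal/mol the margin is over half of the median's 0.7 kcal/mol: the rule says which way the barrier shifts rather than how far. This step's barrier by the rule is 5.8 kcal/mol less 0.7 kcal/mol, which is 5.1 kcal/mol, while the SMD model of acetonitrile gives 4.9 kcal/mol, and that leaves 0.2 kcal/mol, inside the margin; with nothing taken off the gap would be 0.9 kcal/mol.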